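Which bonds have to be made, and which lose double-bond character, in `F[C:9](=[CH2:1])[CH:2]=[O:7].C1C[CH:3]=[CH:6]1>>F[C:9]1=[CH:2][O:7][C@@H:3]2CC[C@@H:6]2[CH2:1]1`? As drawn, from left to right, this step is a hetero-Diels-Alder reaction of a heterodiene with an alkene. C1-C6 and O7-C3 form, C2-O7, C1-C9 and C6-C3 each drop to a single bond, and C9-C2 rises to a double bond. The heterodiene is `[CH2:1]=[C:9](F)[CH:2]=[O:7]`: a methylene end C1 is double-bonded to C9, which carries the fluorine, and C9 is joined to the aldehyde carbon C2, which bears one hydrogen and its double bond to O7. The alkene is `[CH:3]1=[CH:6]CC1`, a four-membered ring in which C3 and C6 are the two doubly bonded carbons, each with one hydrogen, and the other two ring carbons are methylene groups. The new ring in `F[C:9]1=[CH:2][O:7][C@@H:3]2CC[C@@H:6]2[CH2:1]1` has six members, O7, C2, C9, C1, C6 and C3, and shares C6-C3 with the four-membered ring. O7 now bridges C2 and C3 as an ether oxygen, C1 is a methylene group between C9 and C6, and C3 and C6 are stereocentres. B3LYP-D3(BJ)/def2-SVP for energies, geometries and harmonic frequencies alike, ideal gases at 298.15 K and 1 atm each; in this class two molecules meet at the saddle point, and barriers count from the separated molecules. Zero-point energy, thermal enthalpy and entropy all change on the way up; the first two changes, and minus the temperature times the third, make the electronic barrier a free energy of activation. In free energy the barrier of this step reads 29.6 kcal/mol, in electronic energy 15.3 kcal/mol: they differ by the correction, +14.3 kcal/mol. The entropy term alone comes to +13.4 kcal/mol: at the saddle point two molecules move as one unit, and free motion has turned into vibration. 153 steps of the class are counted: their median correction is +14.6 kcal/mol, and four of five run from +13.8 kcal/mol to +15.5 kcal/mol; this step's correction lies inside that range. To estimate a further step of this class, add 14.6 kcal/mol to its electronic barrier and expect to be within 0.9 kcal/mol, as for at least four in five counted steps. Applied here the rule yields 29.9 kcal/mol, the calculation 29.6 kcal/mol; that leaves 0.3 kcal/mol, which is inside the margin. On the same geometries the more reliable ωB97M-V/def2-TZVP gives this step an electronic barrier of 22.4 kcal/mol.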